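Notes for later. Start at the reactant end of the path, before any bond has started to change: two separate molecules, nothing yet joining them. The whole step as drawn is `C[N-:9][N+:4]#[C:3]C(F)(F)F.CC(=O)[C:6]#[CH:2]>>CC(=O)[c:6]1[c:3](C(F)(F)F)[n:4][n:9](C)[cH:2]1`. The step drawn here, read from left to right, is a 1,3-dipolar cycloaddition of a nitrile imine to an alkyne.

Take the molecules one at a time. The nitrile imine is `C[N-:9][N+:4]#[C:3]C(F)(F)F`. Read it as a chain: a methyl group on N9, N9 joined to N4, N4 triple-bonded to C3, and a trifluoromethyl group on C3. The formal charges are drawn as minus on N9 and plus on N4. N4 carries no group of its own; its neighbours are N9 and C3.

The alkyne is `CC(=O)[C:6]#[CH:2]`. C6 and C2 share the triple bond. C2 is the terminal carbon and carries one hydrogen. C6 carries an acetyl group, attached through its carbonyl carbon.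

Now the other end of the path, `CC(=O)[c:6]1[c:3](C(F)(F)F)[n:4][n:9](C)[cH:2]1`. Walk around its five-membered ring: N9, N4, C3, C6, C2, and back to N9. Every group has stayed on its atom: the methyl group on N9, the trifluoromethyl group on C3, the acetyl group on C6, the hydrogen on C2. The trifluoromethyl and acetyl groups now sit on adjacent ring atoms, and the methyl group on N9 sits next to the hydrogen-bearing C2. N4 still carries no group. The product is drawn with no formal charges.

Two bonds form. C3-C6 joins the carbon bearing the trifluoromethyl group to the carbon bearing the acetyl group. N9-C2 joins the nitrogen bearing the methyl group to the carbon bearing the hydrogen. No bond breaks as drawn. Three existing links stay in place with a different bonding pattern: C3-N4 and C6-C2 are triple bonds in the reactants and ring bonds in the product, and N4-N9 links the two charged nitrogens in the reactant and is a ring bond in the product.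

At the saddle point, the reacting atoms N9, N4, C3, C6 and C2 form a ring of five atoms. So the question for the path: how far have C3-C6 and N9-C2 come at that point, and where does this step stand among others of its class?

A bond's progress is the share made of its change in Wiberg bond order from end to end of the path; the energies, electronic, in the gas phase, at B3LYP-D3(BJ)/def2-SVP, count from the complex of the two partners. 9.5 kcal/mol is the barrier, -113.4 kcal/mol the reaction energy. The saddle point in numbers: C3-C6 2.42 Å (bond order 0.18) and N9-C2 2.33 Å (bond order 0.21). 15%: so far, on the mean, the two forming bonds have come at the saddle point; over 149 steps of the class, computed alike, the median is 15%, and the middle eight tenths run from 13% to 17%: this step lies inside that span. Halved at the median of their reaction energies, -107.9 kcal/mol, these steps show a median of 14% at the saddle points of the more downhill half and of 16% in the other half: 2 points apart, the more downhill half the less far along, but step by step the tie is weak (a correlation of +0.44 between reaction energy and progress; under +0.50): in this class the two halves do not part clearly; this step is of the more downhill half. Three classes, computed alike and ordered by their median reaction energies, each with that median and, behind it, the median of how far the bonds have come at its saddle points: this step's class, 149 steps: -107.9 kcal/mol, 15%; a loss of carbon dioxide from a beta-lactone ([2+2] cycloreversion to an alkene), 142 steps: -14.7 kcal/mol, 59%; a cheletropic loss of carbon monoxide from a cyclic ketone to a diene, 333 steps: +28.4 kcal/mol, 58%. In this step's class the bonds have come within 2 points of the class's median in eight of ten or more of the steps: so much to allow for on a next step of the class.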